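`c1ccc([CH:7]=[N+:9]=[N-:3])cc1.COC(OC)[C:4]#[CH:6]`

A phenyl ring sits on C7 of `c1ccc([CH:7]=[N+:9]=[N-:3])cc1`; C7 also carries one hydrogen and the chain of N9 and N3, with N3 at its open end. In `COC(OC)[C:4]#[CH:6]` a carbon bearing two methoxy groups sits on C4, and C6, at the other end of the triple bond, carries hydrogen alone. The product as drawn is `COC(OC)[C:4]1=[CH:6][N:3]=[N:9][C@@H:7]1c1ccccc1`.

The step drawn here, read from left to right, is a 1,3-dipolar cycloaddition of a diazo compound to an alkyne.

Which bonds does the drawing ask for? Two bonds form, C7-C4 and N3-C6, and a ring of five atoms closes in the product: C4, C6, N3, N9 and C7. C7-N9 drops to a single bond. C4-C6 is drawn triple on the left and double on the right. The phenyl ring stays on C7 and the carbon with the two methoxy groups stays on C4, so these two groups end up on neighbouring ring atoms.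

Where do the energies of this step come from? The saddle point, at which the reacting atoms form a ring of five atoms, and the minima on both sides were optimised at B3LYP-D3(BJ)/def2-SVP in the gas phase. The two other levels, PBE0-D3(BJ)/def2-TZVP and ωB97X-D/def2-TZVP, are single points on those geometries.

That leaves three open questions. What does each change of level do to the barrier? How high is the barrier at each level? And what energy does the whole step have?

Unless the sentence names something else, read every energy as electronic energy at B3LYP-D3(BJ)/def2-SVP in the gas phase and every barrier as measured from the separated molecules.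

Take the change of level first, beginning with the first of the two other levels. Going from B3LYP-D3(BJ)/def2-SVP to PBE0-D3(BJ)/def2-TZVP//B3LYP-D3(BJ)/def2-SVP, in electronic energy in the gas phase, raises the barrier, counted from the separated molecules, by 2.5 kcal/mol.

And the remaining level? Going from B3LYP-D3(BJ)/def2-SVP to ωB97X-D/def2-TZVP//B3LYP-D3(BJ)/def2-SVP, in electronic energy in the gas phase, raises the barrier, counted from the separated molecules, by 6.4 kcal/mol.

How high, then, is the barrier itself? With the saddle point and the minima on both sides kept as optimised at B3LYP-D3(BJ)/def2-SVP, the barrier in electronic energy above the separated molecules in the gas phase comes to 10.2 kcal/mol at B3LYP-D3(BJ)/def2-SVP, 12.7 kcal/mol at PBE0-D3(BJ)/def2-TZVP and 16.6 kcal/mol at ωB97X-D/def2-TZVP.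

The last question runs from the two starting molecules to the finished ring. The step comes with a reaction energy of -54.4 kcal/mol at B3LYP-D3(BJ)/def2-SVP in the gas phase, in electronic energy, between the separate, relaxed molecules of the two sides.

Next comes a reaction energy of -58.2 kcal/mol at PBE0-D3(BJ)/def2-TZVP//B3LYP-D3(BJ)/def2-SVP in the gas phase, in electronic energy, between the separate, relaxed molecules of the two sides.

The third value is a reaction energy of -55.2 kcal/mol at ωB97X-D/def2-TZVP//B3LYP-D3(BJ)/def2-SVP in the gas phase, in electronic energy, between the separate, relaxed molecules of the two sides.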